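`CC[C:9]#[N+:7][N-:1]C.COC[C:6]#[N:2]`

Two reactions, one change: the ethyl group on C9 gives way to a trifluoromethyl group, and every other atom of both partners stays as it was. The ethyl member is drawn as `CC[C:9]#[N+:7][N-:1]C.COC[C:6]#[N:2]>>CC[c:9]1[n:7][n:1](C)[c:6](COC)[n:2]1`, the trifluoromethyl member as `C[N-:1][N+:7]#[C:9]C(F)(F)F.COC[C:6]#[N:2]>>COC[c:6]1[n:1](C)[n:7][c:9](C(F)(F)F)[n:2]1`. In each, `COC[C:6]#[N:2]` reacts through C6 and N2, which the drawing joins by a triple bond. The other partner has the chain C9, N7, N1, with a triple bond between C9 and N7, a formal positive charge on N7, a formal negative charge on N1 and a methyl group on N1. Two bonds form, C9-N2 and N1-C6, and the product is a five-membered ring of C9, N7, N1, C6 and N2.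

The varied group sits directly on an atom that gains a bond. C9 is one end of C9-N2. N1, the end of N1-C6 in the same partner, lies two bonds away from C9, and C6 belongs to the unchanged partner. Some questions stand open. What does the change do to the barrier? What happens at the transition state to the bond on C9, and what to the bond on N1? Where does each path end?

For the energies, energies are given in electronic energy at ωB97M-V/def2-TZVP//B3LYP-D3(BJ)/def2-SVP in the gas phase, unless something else is named, and a barrier is counted from the complex of the two partners. The barrier comes first. Going from the ethyl member to the trifluoromethyl member raises the barrier in electronic energy above the complex of the two partners at ωB97M-V/def2-TZVP//B3LYP-D3(BJ)/def2-SVP in the gas phase by 1.7 kcal/mol, from 11.3 kcal/mol to 13.0 kcal/mol.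

Now the two transition states, each taken on its own terms. The bond on the changed carbon is the natural place to begin. How long is C9-N2 in each? C9-N2 at the transition state of the ethyl member, 2.19 Å, is longer than that bond at the transition state of the trifluoromethyl member, 2.15 Å. How long is N1-C6, whose nitrogen stands two bonds from the changed carbon? N1-C6 at the transition state of the ethyl member, 2.24 Å, is shorter than that bond at the transition state of the trifluoromethyl member, 2.32 Å. Inside each structure the two forming bonds can also be set side by side: N1-C6 at the transition state of the ethyl member, 2.24 Å, is longer than C9-N2, 2.19 Å, and N1-C6 at the transition state of the trifluoromethyl member, 2.32 Å, is longer than C9-N2, 2.15 Å.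

Bond orders give a second view of these structures: bond orders are Wiberg bond orders in the IAO basis, at B3LYP-D3(BJ)/def2-SVP. How far has each forming bond come? At the transition state of the ethyl member, C9-N2 and N1-C6 are about equally far along. Across the pair, the two members are about the same in the share of its change in bond order that C9-N2 has made and the share of its change in bond order that N1-C6 has made, all at the transition state. As for the place on the path, the transition state is early in both members.

Where does each path end? The reaction energy in electronic energy between the minima at the two ends of the path at ωB97M-V/def2-TZVP//B3LYP-D3(BJ)/def2-SVP in the gas phase for the ethyl member, -82.2 kcal/mol, is higher than that for the trifluoromethyl member, -85.9 kcal/mol.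

And the N1-C6 distance at the transition state: does it go along with the barrier here?

In this pair the lower barrier in electronic energy above the complex of the two partners at ωB97M-V/def2-TZVP//B3LYP-D3(BJ)/def2-SVP in the gas phase goes with the shorter N1-C6 distance at the transition state.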